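Reactant end of the path, nothing changed yet: the molecule is still the intact beta-lactone `CC[C@H:6]1[O:3][C:5](=O)[C:1]1(C)C`, and every bond in it stands as drawn. The whole step as drawn: `CC[C@H:6]1[O:3][C:5](=O)[C:1]1(C)C>>CC[CH:6]=[C:1](C)C.O=[C:5]=[O:3]`. As drawn, from left to right, this step is a loss of carbon dioxide from a beta-lactone ([2+2] cycloreversion to an alkene).

Note to self: read the ring off the labels with care, because this is where I slip. The lactone is a four-membered ring. Walking round it by label, C6 is bonded to O3, O3 to C5, C5 to C1, and C1 back to C6. C5 is the carbonyl carbon: it carries a double bond to an oxygen outside the ring, and O3, the ring oxygen, is its single-bonded neighbour. C1 is the carbon next to that carbonyl; it bears two methyl groups and has no hydrogen. C6 is the carbon on the ring oxygen; it bears one hydrogen and an ethyl group, and it is the one stereocentre of the molecule as drawn.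

Now the bonds. Two bonds break: C1-C5 and C6-O3. Cutting these splits the ring across into two fragments, C1 and C6 with their groups on one side, C5 and O3 with the carbonyl oxygen on the other. C1-C6 rises to a double bond, and O3-C5 rises to a double bond. These two are existing connections: C1 and C6 are already bonded in the reactant, and so are O3 and C5.

One fragment is the alkene `CC[CH:6]=[C:1](C)C`. C1 keeps its two methyl groups and C6 keeps its hydrogen and ethyl group, so the double bond carries three carbon substituents. The other fragment is carbon dioxide `O=[C:5]=[O:3]`, with C5 doubly bonded to O3 and to the oxygen that was the carbonyl oxygen of the lactone. The stereocentre at C6 is gone in the alkene as drawn. The two methyl groups on C1 are identical, so the drawn double bond has no cis or trans sense.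

Where between the two ends of the path does the saddle point of this step lie?

Energies are electronic, at B3LYP-D3(BJ)/def2-SVP in the gas phase, counted from the minimum at the reactant end of the path; how far a bond has come means the share made of its change in Wiberg bond order between the path's two ends. The step has a barrier of 35.7 kcal/mol and a reaction energy of -12.5 kcal/mol. The saddle point in numbers: C1-C5 1.78 Å (bond order 0.55) and C6-O3 2.16 Å (bond order 0.19). There the two breaking bonds have come 59% of their way on the mean; in its class, 142 steps computed alike, the median is 59% and eight of ten lie between 57% and 60%: this step lies at that median. Halved at the median of their reaction energies, -14.7 kcal/mol, these steps show a median of 59% at the saddle points of the more downhill half and of 59% in the other half: within a point of each other: in this class the two halves do not part; this step is of the less downhill half. Its class beside two others computed alike, in the order of their median reaction energies; each gives that median and the median of how far the bonds have come at the saddle points: 274 steps of the kind a retro-Diels-Alder loss of dinitrogen from a 3,6-dihydropyridazine to a diene: -31.5 kcal/mol, 38%; this step's own class, 142 steps: -14.7 kcal/mol, 59%; 34 steps of the kind a Nazarov cyclisation: -2.8 kcal/mol, 45%. Over the steps of this step's class the bond in C1-C5's place is the further along at the saddle point in 0 of every 100, the one in C6-O3's place in 98; in 2 the two are level or no call can be made; in this step C6-O3 is the further along. Within 2 points of the median of this step's class: there lie eight of ten or more of its steps, and so much a next step of the class has to allow for.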